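I start at the reactant end of the path, with two separate molecules. No new bond joins them yet. The reaction as drawn is `c1ccc([CH:4]=[N+:6]=[N-:3])cc1.COCC[C:1]#[CH:7]>>COCC[C:1]1=[CH:7][N:3]=[N:6][C@@H:4]1c1ccccc1`.

I read the left side atom by atom. One molecule carries a phenyl ring on C4. C4 also carries one hydrogen and a double bond to N6. N6 is doubly bonded to N3, the end of the chain. N6 bears the formal plus charge and N3 the formal minus charge. The other molecule is a terminal alkyne. C1 and C7 share the triple bond. C7 carries one hydrogen. C1 carries a two-carbon chain that ends in a methoxy group.

Now the right side. C1, C7, N3, N6 and C4 stand in one ring, so I count five atoms in it. The phenyl ring stays on C4 and the chain stays on C1. Two bonds form to close that ring: C4-C1 and N3-C7. C4-N6 drops to a single bond. C1 and C7 end up joined by a double bond, and N3 and N6 stand doubly bonded in the drawn ring.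

The step drawn here, read from left to right, is a 1,3-dipolar cycloaddition of a diazo compound to an alkyne.

The drawing ends there. Energies and distances are what it leaves open. I settle how to read them. Unless the sentence names something else, read every energy as electronic energy at B3LYP-D3(BJ)/def2-SVP in the gas phase and every barrier as measured from the complex of the two partners. Bond orders are Wiberg bond orders in the IAO basis.

I fix my eye on the two pairs that must meet, C4 with C1 and N3 with C7. At 25% of the stretch of the path in which the bonds change, the electronic energy at B3LYP-D3(BJ)/def2-SVP in the gas phase is 19.4 kcal/mol above the complex of the two partners, with C4-C1 at 2.38 Å (bond order 0.19), N3-C7 at 2.32 Å (0.19).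

Where does the transition state lie? The transition state is reached at 34% of the stretch of the path in which the bonds change.

How far have the bond changes come at that point? Judged by how far the bond changes have come at the transition state, 28% on average (under 40% early, over 60% late), the transition state is early; the per cent of the stretch says where it lies on the way, which is another measure.

And how high is that point? Computed, this step has a barrier that comes to 20.5 kcal/mol above the complex of the two partners, in electronic energy at B3LYP-D3(BJ)/def2-SVP in the gas phase. Beside that stands a barrier that comes to 22.6 kcal/mol above the complex of the two partners, in electronic energy at ωB97M-V/def2-TZVP//B3LYP-D3(BJ)/def2-SVP in the gas phase. Along the path the bonds change in one stage.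

Then I return to the same pairs, C4 with C1 and N3 with C7. At 73% of the stretch of the path in which the bonds change, the electronic energy at B3LYP-D3(BJ)/def2-SVP in the gas phase is 5.6 kcal/mol below the complex of the two partners, with C4-C1 at 1.80 Å (bond order 0.81), N3-C7 at 1.83 Å (0.79). At 73% of that stretch the path is not yet at its end: the energy there lies 35.8 kcal/mol above the minimum at the product end of the path. The calculation gives a reaction energy of -41.4 kcal/mol between the minima at the two ends of the path, in electronic energy at B3LYP-D3(BJ)/def2-SVP in the gas phase.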